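`C[C@@:6]1([CH:4]=O)[CH:1]=[CH:5][CH:2]=[C:8]1CC#N`

What happens to this substituted ring, and how high is its barrier?

C6 carries a methyl group and a formyl group, and its ring neighbour C8 carries a cyanomethyl group, as the drawing shows: `C[C@@:6]1([CH:4]=O)[CH:1]=[CH:5][CH:2]=[C:8]1CC#N>>C[C:6]1=[CH:1][CH:5]=[CH:2][C@:8]1(CC#N)[CH:4]=O`.

As drawn, from left to right, this step is a [1,5]-sigmatropic shift of an acyl group around a cyclopentadiene ring.

The ring has five carbon atoms, in the sequence C6, C1, C5, C2, C8, and C8 is bonded back to C6. C6 is the one ring atom with four single bonds: to C1, to C8, to the methyl carbon and to C4, the carbonyl carbon of the formyl group. C4 bears one hydrogen and a double-bonded oxygen. C5-C1 and C8-C2 are the two double bonds of the ring, and C2-C5 is the single bond that links them. C1, C5 and C2 each bear one hydrogen. The cyanomethyl group on C8 is a methylene carbon joined to the cyano group. C6 is a stereocentre as drawn.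

Between the two sides, one bond forms and one breaks: C4-C8 forms and C4-C6 breaks. C8-C2 drops to a single bond, and so does C5-C1. C6-C1 rises to a double bond, and so does C2-C5. The carbon-oxygen double bond at C4, the methyl group and the cyanomethyl group appear unchanged on the two sides. In the product, `C[C:6]1=[CH:1][CH:5]=[CH:2][C@@:8]1([CH:4]=O)CC#N`, C8 is the stereocentre and the ring atom with four single bonds: it bears the formyl group through C4 and the cyanomethyl group, while C6 bears the methyl group alone.

Both barriers count from the reactant at its lowest located minimum, at B3LYP-D3(BJ)/def2-SVP in the gas phase, with geometries and harmonic frequencies of that level; in this class one molecule passes through the saddle point. The energy that vibrations keep at absolute zero, the zero-point energy, differs between starting point and saddle point: that difference is added. In electronic energy 12.8 kcal/mol, with zero-point energy 12.0 kcal/mol: this reaction's correction comes to -0.8 kcal/mol. 145 reactions of the class are counted: their median correction is -1.0 kcal/mol, and four of five run from -1.5 kcal/mol to -0.8 kcal/mol. What to try on a further reaction of the class: take off 1.0 kcal/mol, allow a margin of 0.5 kcal/mol; at least four cases in five stayed inside that. 12.8 kcal/mol less 1.0 kcal/mol leaves 11.8 kcal/mol; computed: 12.0 kcal/mol; the gap, 0.2 kcal/mol, lies inside the margin.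

How often such an estimate holds was counted on some computed cases of the class; for further cases it may hold less often.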